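Which bond changes first when these two molecules react, and how high is the barrier?

Good question, and we can take it slowly, starting from the structures at the reactant end of the path. The reaction as drawn is `CN[N:4]=[CH2:5].C[N:2](C)[CH3:1]>>CN[N:4]([CH2:5][N:2](C)C)[CH3:1]`.

Read the left side with care. In the first molecule a methylene end, C5, is joined by a double bond to N4, and N4 carries a second nitrogen that bears a methyl group and a hydrogen. In the second molecule, N2 holds three methyl groups, and C1 is the carbon of one of them.

Now compare the right side. There C5 is joined to N2, and the methyl carbon C1 sits on N4. So two bonds form, N2-C5 and C1-N4, and one breaks, C1-N2, while C5-N4 drops to a single bond. In the transition state the reacting atoms form a ring of four atoms. N2, C5, N4 and C1 are the ones to watch.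

Before we walk along the path, we need to say what the numbers mean. What follows is electronic energy at B3LYP-D3(BJ)/def2-SVP in the gas phase wherever nothing else is named, with each barrier counted from the complex of the two partners. Also, by bond order is meant the Wiberg bond order in the IAO basis, by charge the IAO charge.

Begin with the atoms N2, C5, C1 and N4: at 3% of the stretch of the path in which the bonds change the electronic energy at B3LYP-D3(BJ)/def2-SVP in the gas phase is 23.4 kcal/mol above the complex of the two partners, with N2-C5 at 2.20 Å (bond order 0.16), C1-N4 at 2.76 Å (0.01), C1-N2 at 1.45 Å (1.01).

Now to your question proper. Do the bonds N2-C5, C1-N4 and C1-N2 change together, or one after the other? Along the path N2-C5 changes before C1-N4, and along the path C1-N2 lags behind N2-C5. At which place in the stretch does each of the three reach its midpoint? N2-C5 reaches half of its change at 33% of the stretch of the path in which the bonds change; C1-N4 reaches half of its change at 71% of that stretch; C1-N2 reaches half of its change at 64% of that stretch.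

Where does the transition state lie? The transition state comes at 66% of that stretch, and judged by how far the bond changes have come, the transition state is late.

How high is that saddle point? The climb comes out as an 80.0 kcal/mol barrier in electronic energy above the complex of the two partners at B3LYP-D3(BJ)/def2-SVP in the gas phase. Right beside it stands an 80.2 kcal/mol barrier in electronic energy above the complex of the two partners at ωB97M-V/def2-TZVP//B3LYP-D3(BJ)/def2-SVP in the gas phase.

Which has come further at the transition state, N2-C5 or C1-N4? At the transition state, N2-C5 is further along than C1-N4. And N2-C5 against C1-N2? At the transition state, N2-C5 is further along than C1-N2.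

Past the saddle point, look again at C1 and its two nitrogens, N2 and N4: at 76% of the stretch of the path in which the bonds change the electronic energy at B3LYP-D3(BJ)/def2-SVP in the gas phase is 76.2 kcal/mol above the complex of the two partners, with N2-C5 at 1.46 Å (bond order 0.95), C1-N4 at 2.17 Å (0.60), C1-N2 at 2.17 Å (0.27).

The point at 76% of that stretch is not the path's end: its energy stands 79.6 kcal/mol above the minimum at the product end of the path. For the whole step, the calculation gives a reaction energy of -3.4 kcal/mol in electronic energy between the minima at the two ends of the path at B3LYP-D3(BJ)/def2-SVP in the gas phase.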